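Notes to self, reading the drawing first: in `CCC(C)(C)[C:7]#[CH:2].Cl[B:1](Cl)[Cl:9]>>CCC(C)(C)/[C:7](=[CH:2]/[Cl:9])[B:1](Cl)Cl`, the alkyne carbon C7 carries a carbon bearing two methyl groups and an ethyl group, the alkyne carbon C2 carries one hydrogen, and B1 carries three chlorines, one of them Cl9. The step drawn here, read from left to right, is a haloboration of an alkyne, boron and the halogen adding to one side over four centres.

The left side holds two molecules: a terminal alkyne and boron trichloride. The right side holds one molecule, an alkenyl dichloroborane. Two bonds are new there: C7-B1 forms, joining boron to the internal alkyne carbon, and C2-Cl9 forms at the terminal carbon. One bond is gone: B1-Cl9 breaks, and Cl9 passes from boron to C2. C7-C2 is a triple bond in the alkyne and a double bond in the product. On the product side, C7 carries B1 and the alkyl group besides C2, C2 carries Cl9 and its hydrogen, and B1 has two chlorines left beside C7. Across the drawn double bond, Cl9 stands cis to B1 and trans to the alkyl group.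

The comparison is of electronic energies in the gas phase; reaction energies are differences between the separate, relaxed molecules of the two sides; one set of geometries, optimised at B3LYP-D3(BJ)/def2-SVP, serves both levels. This step's reaction energy reads -13.7 kcal/mol at M06-2X/def2-TZVP and -14.9 kcal/mol at ωB97M-V/def2-TZVP; the shift is -1.2 kcal/mol. Within the class, over 62 counted steps, the median shift is -1.2 kcal/mol, with eight of ten between -1.7 kcal/mol and -0.5 kcal/mol; this step, one of those counted, lies inside that span. On a further step of the class, the reaction energy at ωB97M-V/def2-TZVP is estimated as the one at M06-2X/def2-TZVP less 1.2 kcal/mol, with a margin of 0.7 kcal/mol (how far the span above reaches from its median); it is the shift's spread that the margin measures: how near either level comes to the true value is another matter. On this step -13.7 kcal/mol less 1.2 kcal/mol gives -14.9 kcal/mol, which is the value computed at ωB97M-V/def2-TZVP to the tenth.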